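`[H]/N=[C:4]1\OC(=O)[N:5]=[C:8]1N`

What has to change for this step to happen? C4-N5 forms and C4-C8 breaks. In the starting ring, `[H]/N=[C:4]1\OC(=O)[N:5]=[C:8]1N`, C4 carries the imine nitrogen and is joined to the ring oxygen and to C8. C8 bears the amino group and is doubly bonded to N5. N5 in turn is joined to the carbonyl carbon. Five atoms make up that ring. In `[H]/N=[C:4]1\OC(=O)[N:5]1[C-:8]=[NH2+]` C8 has left the ring and hangs from N5 alone, drawn with a negative formal charge beside a positively charged nitrogen, and the ring that is left has four atoms. C8-N5 drops to a single bond, and the bond from C8 to the amino nitrogen rises to a double bond. At the saddle point the reacting atoms C4, N5 and C8 form a ring of three atoms.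

Before any energy is quoted, what does it refer to? Here barriers are counted from the minimum at the reactant end of the path; unless something else is named they are given in electronic energy, in the gas phase, at B3LYP-D3(BJ)/def2-SVP. The saddle point and the minima on both sides of it were optimised at that level; every further level named below is a single point on those geometries.

The sceptic's questions come next. How far does the number depend on the level at which it is evaluated? What does the dispersion term contribute to it? What does a different level do to it?

On the dispersion term, at B3LYP-D3(BJ)/def2-SVP, in electronic energy, the D3(BJ) dispersion term moves the barrier, counted from the minimum at the reactant end of the path, by 0.8 kcal/mol, which counts as about the same.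

On the other level, in electronic energy in the gas phase, the change from B3LYP-D3(BJ)/def2-SVP to ωB97M-V/def2-TZVP//B3LYP-D3(BJ)/def2-SVP lowers the barrier, counted from the minimum at the reactant end of the path, by 4.7 kcal/mol.

How high, then, is the barrier at each of the three levels? Computed throughout, on the geometries optimised at B3LYP-D3(BJ)/def2-SVP, the saddle point's and those of the minima on both sides, the barrier in electronic energy above the minimum at the reactant end of the path in the gas phase comes to 99.3 kcal/mol at B3LYP-D3(BJ)/def2-SVP, 98.6 kcal/mol at B3LYP/def2-SVP and 94.6 kcal/mol at ωB97M-V/def2-TZVP.

What remains to be known is where the product minimum lies against the reactant minimum. At the geometry's own level the calculation finds a reaction energy in electronic energy between the minima at the two ends of the path at B3LYP-D3(BJ)/def2-SVP in the gas phase that comes to 49.1 kcal/mol. With the dispersion term left out there is a reaction energy in electronic energy between the minima at the two ends of the path at B3LYP/def2-SVP//B3LYP-D3(BJ)/def2-SVP in the gas phase that comes to 48.4 kcal/mol. The third level yields a reaction energy in electronic energy between the minima at the two ends of the path at ωB97M-V/def2-TZVP//B3LYP-D3(BJ)/def2-SVP in the gas phase that comes to 47.3 kcal/mol.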